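`[CH2:2]1[C@@H:3]([CH3:1])[N:6]([CH2:5][CH2:4][C@@H:7]1[n:8]1c([nH]c2c1cccc2)=O)CCNC(c1ccc(cc1)F)=O`

The moving part is the ring C3-C2-C7-C4-C5-N6, and everything else rides along on it.

`[CH2:2]1[C@@H:3]([CH3:1])[N:6]([CH2:5][CH2:4][C@@H:7]1[n:8]1c([nH]c2c1cccc2)=O)CCNC(c1ccc(cc1)F)=O`

C1 is a methyl on C3, N8 ties the bicyclic urea unit to C7, and N6 carries an ethyl chain ending in an amide of para-fluorobenzoic acid. No bond forms or breaks: this is a piperidine ring passing out of its chair. Tracking the ring atoms is the whole job here, with the amide chain followed as a passenger. Behind both geometries and energies stands a neural network potential, OrbMol v2. Before any numbers, fix the starting picture. C1 on C3 is axial and N8 on C7 is equatorial in the starting chair. From the chair the ring passes to a twist-boat.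

The forecaster began from the methyl, reasoning that C1 pressed against the hydrogens on C7 and C5 and that this strain pushed the starting point up. The urea unit on C7 and the chain on N6 looked comfortable where they sat, which left the bare ring's cost of leaving its chair as the baseline. Twisting, the forecaster thought, let C1 swing outward and shed most of its contacts, and the arrangement of the ring's substituents let both point outward, which promised a cheaper end than in a bare ring, though some gauche crowding between the methyl and the chain on N6 took a little of that back. The barrier was judged to fall by less than the end did, since torsional strain peaked at the top while the methyl was only partly relieved. The amide chain was taken for a spectator, and a slight flattening at N6 was allowed to soften the barrier a touch. On those grounds the forecaster committed to a barrier and an end that both sat a little under the bare ring's values.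

On to the calculation. The potential imitates ωB97M-V in def2-TZVPD. Geometry first. At the transition state the total pucker of the ring comes to 0.53 Å; it is 0.51 Å in the chair and 0.72 Å in the twist-boat. At the saddle point the total of the bond angles around N6 comes to 351°; it is about 350° in the chair and about 345° in the twist-boat. Those ring numbers are worth copying down next to the drawing, with the points kept in order along the path. The zero is the starting minimum, with gas-phase electronic energy. The calculation finds a 9.7 kcal/mol barrier. The barrier belongs to a single initial conformer. The end lies 5.5 kcal/mol above the start. The same path carries 4.2 kcal/mol for the reverse step.

Now the forecast gets its score. The forecast of 9.5 kcal/mol for the barrier proved 0.2 kcal/mol too low. The guess for the end minus the start, 4.0 kcal/mol, came out 1.5 kcal/mol too low.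

A note to self before moving on: a chair with an axial group need not be the lower of the ring's two chairs. One last line for these notes. The other chair lies beyond this step and was not calculated.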